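Bonds to track in `CCCc1ccc(-[n:7]2[n:3][n:1][c:2](C)[n:5]2)cc1>>CCCc1ccc([N-:7][N+:5]#[C:2]C)cc1.[N:3]#[N:1]`: C2-N1 and N7-N3, and both break. The five-membered ring runs N7, N3, N1, C2, N5. N7 carries the propyl-substituted phenyl ring and C2 carries the methyl group. N3 and N1 leave as dinitrogen. What stays is a chain of N7, N5 and C2, drawn with a negative charge on N7, a positive charge on N5 and a triple bond between N5 and C2.

The step drawn here, read from left to right, is a loss of dinitrogen from a 2,5-disubstituted tetrazole to a nitrile imine.

How high is the saddle point on the way there? And how far does that number move with the kind of energy, the level and the medium?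

Convention for these notes: barriers are counted from the minimum at the reactant end of the path; unless something else is named they are given in electronic energy, in the gas phase, at ωB97M-V/def2-TZVP//B3LYP-D3(BJ)/def2-SVP. On that footing the calculation has a barrier in electronic energy above the minimum at the reactant end of the path at ωB97M-V/def2-TZVP//B3LYP-D3(BJ)/def2-SVP in the gas phase that comes to 47.4 kcal/mol.

Now the kinds of energy, one at a time. Zero-point energy is the vibrational energy a molecule keeps even in its lowest vibrational state. Including it, the step has a barrier in electronic energy with zero-point energy above the minimum at the reactant end of the path at ωB97M-V/def2-TZVP//B3LYP-D3(BJ)/def2-SVP in the gas phase that comes to 43.8 kcal/mol. Enthalpy comes next, as a barrier in enthalpy above the minimum at the reactant end of the path at ωB97M-V/def2-TZVP//B3LYP-D3(BJ)/def2-SVP in the gas phase that comes to 44.4 kcal/mol. For free energy, the step shows a barrier in free energy (harmonic, 1 atm) above the minimum at the reactant end of the path at ωB97M-V/def2-TZVP//B3LYP-D3(BJ)/def2-SVP in the gas phase that comes to 43.8 kcal/mol. Treating the low modes separately gives a barrier in free energy (low modes after Grimme, 1 atm) above the minimum at the reactant end of the path at ωB97M-V/def2-TZVP//B3LYP-D3(BJ)/def2-SVP in the gas phase that comes to 43.5 kcal/mol. Changing the standard state brings a barrier in free energy (harmonic, 1 M) above the minimum at the reactant end of the path at ωB97M-V/def2-TZVP//B3LYP-D3(BJ)/def2-SVP in the gas phase that comes to 43.8 kcal/mol. With both changes, the saddle point stands at a barrier in free energy (low modes after Grimme, 1 M) above the minimum at the reactant end of the path at ωB97M-V/def2-TZVP//B3LYP-D3(BJ)/def2-SVP in the gas phase that comes to 43.5 kcal/mol.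

What do other levels give on unchanged geometries? Keeping the structures of the saddle point and of the minima on both sides as B3LYP-D3(BJ)/def2-SVP gave them, the barrier in electronic energy above the minimum at the reactant end of the path in the gas phase is 39.6 kcal/mol at B3LYP-D3(BJ)/def2-SVP, 38.9 kcal/mol at B3LYP/6-31G(d), 46.0 kcal/mol at PBE0-D3(BJ)/def2-TZVP, 50.4 kcal/mol at ωB97X-D/def2-SVP and 47.4 kcal/mol at ωB97M-V/def2-TZVP.

Each one now goes against the level of the geometry itself. In electronic energy in the gas phase, the change from B3LYP-D3(BJ)/def2-SVP to B3LYP/6-31G(d)//B3LYP-D3(BJ)/def2-SVP moves the barrier, counted from the minimum at the reactant end of the path, by 0.7 kcal/mol, which counts as about the same. Next, in electronic energy in the gas phase, the change from B3LYP-D3(BJ)/def2-SVP to PBE0-D3(BJ)/def2-TZVP//B3LYP-D3(BJ)/def2-SVP raises the barrier, counted from the minimum at the reactant end of the path, by 6.4 kcal/mol. And for the third comparison, in electronic energy in the gas phase, the change from B3LYP-D3(BJ)/def2-SVP to ωB97X-D/def2-SVP//B3LYP-D3(BJ)/def2-SVP raises the barrier, counted from the minimum at the reactant end of the path, by 10.8 kcal/mol.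

What about a continuum medium around the molecule? Going from the gas phase to a conductor-like polarizable continuum model of toluene at B3LYP-D3(BJ)/def2-SVP, in electronic energy, moves the barrier, counted from the minimum at the reactant end of the path, by 0.7 kcal/mol, which counts as about the same. Next, going from the gas phase to the SMD (solvation model based on density) continuum model of toluene at B3LYP-D3(BJ)/def2-SVP, in electronic energy, raises the barrier, counted from the minimum at the reactant end of the path, by 1.4 kcal/mol. And for the remaining medium, going from the gas phase to the SMD (solvation model based on density) continuum model of acetonitrile at B3LYP-D3(BJ)/def2-SVP, in electronic energy, raises the barrier, counted from the minimum at the reactant end of the path, by 1.7 kcal/mol.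

Where does the step lead? The path ends with a reaction energy of 19.7 kcal/mol in electronic energy between the minima at the two ends of the path at B3LYP-D3(BJ)/def2-SVP in the gas phase. The step shows a reaction energy of 21.8 kcal/mol in electronic energy between the minima at the two ends of the path at ωB97M-V/def2-TZVP//B3LYP-D3(BJ)/def2-SVP in the gas phase.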